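Notes to self on the addition of methane across `C[CH-]/[O+]=N/CC`. Start with what the drawing shows. In `CC/[N:8]=[O+:9]/[CH-:3]C`, C3 carries the formal negative charge, a methyl group and one hydrogen, and it is bonded to O9. O9 carries the formal positive charge and is drawn with a double bond to N8. N8 bears an ethyl group. So the reacting unit is the three-atom chain C3, O9, N8, with an alkyl group at either end. The partner is methane, `[CH4:6]`, where C6 and H6 are the two atoms that matter.

The product is `CC[NH:8][O:9][CH:3](C)[CH3:6]`. Reading the labels across: C3-C6 forms, N8-H6 forms, C6-H6 breaks. The methyl group of methane ends up on C3, which then holds two methyl groups, and the hydrogen ends up on N8. O9 sits between C3 and N8 throughout and loses its formal charge in the drawing. Counting C3, O9, N8, H6 and C6 gives a ring of five reacting atoms at the transition state.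

Questions to carry along the path. Is there one stage or are there several? Where does the transition state lie? How do the breaking of the bond in methane and the making of the bond to nitrogen stand relative to one another at the top? How high is the climb?

Conventions, so I do not mix them up when I come back to this: unless something else is named, an energy here is an electronic energy at B3LYP-D3(BJ)/def2-SVP in the gas phase, and a barrier is counted from the complex of the two partners; and by bond order is meant the Wiberg bond order in the IAO basis.

On the overall form of the profile, the path runs in one stage.

Now the reactant end. The things to look at are the distance from the methane carbon to C3, the distance from H6 to N8, and the state of the methane bond: at 2% of the stretch of the path in which the bonds change the electronic energy at B3LYP-D3(BJ)/def2-SVP in the gas phase is 6.8 kcal/mol above the complex of the two partners, with C3-C6 at 2.70 Å (bond order 0.04), N8-H6 at 1.89 Å (0.08), C6-H6 at 1.11 Å (0.89).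

Next thing to locate is the top. The calculation gives that the transition state lies at 42% of the stretch of the path in which the bonds change, and judged by how far the bond changes have come, the transition state is central. For the hydrogen that changes hands, at the transition state, C6-H6 and N8-H6 are about equally far along.

The height of the climb comes out as a barrier of 23.9 kcal/mol in electronic energy above the complex of the two partners at B3LYP-D3(BJ)/def2-SVP in the gas phase. A single-point check on the same geometries gives a barrier of 22.9 kcal/mol in electronic energy above the complex of the two partners at ωB97M-V/def2-TZVP//B3LYP-D3(BJ)/def2-SVP in the gas phase.

Then the product side. Here the point of interest is where H6 now sits between C6 and N8, and what separation is left between the two carbons: at 74% of the stretch of the path in which the bonds change the electronic energy at B3LYP-D3(BJ)/def2-SVP in the gas phase is -0.9 kcal/mol above the complex of the two partners, with C3-C6 at 2.11 Å (bond order 0.80), N8-H6 at 1.02 Å (0.85), C6-H6 at 1.87 Å (0.06).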